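`[CH2:1]=[S+:7][O-:3].c1coc([C:9]#[CH:4])n1>>c1coc([C:9]2=[CH:4][O:3][S:7][CH2:1]2)n1`

`C[C:1](C)=[S+:7][O-:3].c1coc([C:9]#[CH:4])n1>>C[C:1]1(C)[S:7][O:3][CH:4]=[C:9]1c1ncco1`

Each of the two reactions drawn here, read from left to right, is a 1,3-dipolar cycloaddition of a sulfine (a thiocarbonyl oxide) to an alkyne.

Same in the hydrogen member and the methyl member: the alkyne partner. It is a terminal alkyne, with C9 bonded to the ring carbon that lies between oxygen and nitrogen in an oxazole, and C4 carrying the one alkyne hydrogen. Same too: the core of the sulfine, with C1 doubly bonded to S7, S7 formally positive, and O3 on S7 formally negative. Two bonds form, C1-C9 and O3-C4, and none is drawn as breaking. C1-S7 drops to a single bond, and the C9-C4 triple bond ends up as a double bond in the new ring. Note the direction: the carbon end of the sulfine bonds to the alkyne carbon bearing the oxazole, and the oxygen end bonds to the terminal alkyne carbon. Each product has a five-membered ring, running C1, S7, O3, C4, C9, with no formal charges and the oxazole on C9. The one change: C1 carries two hydrogens in the hydrogen member and two methyl groups in the methyl member. The varied group therefore sits directly on C1, an atom that gains a new bond, and it stays there as a substituent on the ring carbon of the product.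

No structure is optimised anew for either level: the geometries are those of B3LYP-D3(BJ)/def2-SVP; a barrier means, for both members, the height above the separated molecules; gaps of 1.0 kcal/mol or less are left uncalled; the barriers are given in electronic energy, in the gas phase.

The barriers at M06-2X/def2-TZVP are 18.5 kcal/mol for the hydrogen member and 20.4 kcal/mol for the methyl member: the two lie 1.9 kcal/mol apart, and the hydrogen member has the lower barrier.

The hydrogen member's barrier stands at 18.5 kcal/mol and the methyl member's at 19.7 kcal/mol at ωB97M-V/def2-TZVP: the two lie 1.2 kcal/mol apart, and the hydrogen member has the lower barrier.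

Between M06-2X/def2-TZVP and ωB97M-V/def2-TZVP the two barriers move by 0.0 kcal/mol (the hydrogen member) and -0.7 kcal/mol (the methyl member); the methyl member's barrier less the hydrogen member's makes a gap of +1.9 kcal/mol before the change and of +1.2 kcal/mol after, a move of 0.7 kcal/mol.

For the 566 pairs counted in this class, which 461 reactions make up, a gap moves by 0.2 kcal/mol in the median where a barrier moves by 0.6 kcal/mol (sizes alone), and by 0.5 kcal/mol or less in eight pairs of ten; where the gap is called at M06-2X/def2-TZVP, in 259 pairs, the order holds at ωB97M-V/def2-TZVP in 251, turns in none and is too close to call in 8; the count takes in this pair too.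

If a further pair of this class is in question, the gap at ωB97M-V/def2-TZVP is estimated as the gap at M06-2X/def2-TZVP, plus or minus 0.5 kcal/mol in eight cases of ten; a barrier by itself moves by 0.6 kcal/mol in the median, at least twice as far as a gap (0.2 kcal/mol); none of these numbers says how accurate either level is.

This pair's gap moves by 0.7 kcal/mol, beyond the allowance of 0.5 kcal/mol; the pair's order holds: the hydrogen member has the lower barrier at M06-2X/def2-TZVP and at ωB97M-V/def2-TZVP.

How often such an estimate holds was counted on some computed cases of the class; for further cases it may hold less often.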